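What can we read off the structures of this step, atom by atom?

Start with the groups at the reacting atoms in `[CH2:8]=[O+:5][O-:9].C[C:6](C)=[CH2:1]>>C[C:6]1(C)[O:9][O:5][CH2:8][CH2:1]1`. C6 of the alkene carries two methyl groups, and its double-bond partner C1 carries two hydrogens. C8 of the carbonyl oxide carries two hydrogens as well and is double-bonded to O5, which bears the positive charge. O5 is singly bonded to O9, which bears the negative charge.

The step drawn here, read from left to right, is a 1,3-dipolar cycloaddition of a carbonyl oxide to an alkene.

Now compare the two sides, one change at a time. Two bonds form. C8-C1 forms between the two methylene carbons, and O9-C6 forms between the negatively charged oxygen and the carbon bearing the methyl groups. None of the drawn bonds is lost: C8-O5 drops to a single bond, and C1-C6 drops to a single bond. The product on the right is a five-membered ring of three carbons and two oxygens, with no formal charge on O5 or O9.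

By reaction energy is meant the difference between the separate, relaxed molecules of the two sides; all energies are electronic energies in the gas phase; both levels are run on one set of geometries, from B3LYP-D3(BJ)/def2-SVP. This step's reaction energy reads -69.6 kcal/mol at B3LYP-D3(BJ)/def2-SVP and -73.4 kcal/mol at ωB97M-V/def2-TZVP; that is a shift of -3.8 kcal/mol. Within the class, over 241 counted steps, the same change of level shifts the reaction energy by -4.2 kcal/mol in the median, by -5.1 kcal/mol to -3.0 kcal/mol in eight of ten; among those counted, this step lies inside that span. Given a further step of the class, take 4.2 kcal/mol off the value at B3LYP-D3(BJ)/def2-SVP, and the result estimates its reaction energy at ωB97M-V/def2-TZVP, give or take 1.2 kcal/mol, as far as that span reaches from the median; the margin is on the shift between the two levels alone, not on how accurate either level is. Applied to this step, the rule turns -69.6 kcal/mol into -73.8 kcal/mol (less 4.2 kcal/mol); the calculation at ωB97M-V/def2-TZVP has -73.4 kcal/mol, 0.4 kcal/mol away, inside the margin.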